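`CN(C)[c:7]1ccc[c:1]([O:10][CH2:2][CH:4]=[CH2:3])[cH:6]1>>CN(C)[C:7]1=CC=C[C:1](=[O:10])[C@@H:6]1[CH2:3][CH:4]=[CH2:2]` Of the bond between the ether oxygen and the allyl methylene group and the bond between the allyl terminus and the ring carbon, which has come furthest at the transition state?

The reactant `CN(C)[c:7]1ccc[c:1]([O:10][CH2:2][CH:4]=[CH2:3])[cH:6]1` is an allyl aryl ether with a dimethylamino group on the benzene ring; the product `CN(C)[C:7]1=CC=C[C:1](=[O:10])[C@@H:6]1[CH2:3][CH:4]=[CH2:2]` is a cyclohexadienone that bears the allyl group on the ring carbon next to the carbonyl group. C6-C3 forms and O10-C2 breaks.

In the order reactant end of the path, transition state, product end, the bonds that change have these Wiberg orders (IAO basis, at B3LYP-D3(BJ)/def2-SVP): C6-C3 0.00, 0.34, 0.94; O10-C2 0.95, 0.30, 0.00; C1-O10 1.05, 1.41, 1.74; C2-C4 1.02, 1.49, 1.97; C6-C1 1.40, 1.19, 0.94; C4-C3 1.97, 1.45, 1.03; C7-C6 1.32, 1.21, 1.00. O10-C2 is the link from the ether oxygen to the allyl methylene group, and C6-C3 joins the vinyl terminus of the allyl group to the ring carbon that stands between the oxygen-bearing and the nitrogen-bearing ring carbons. In the calculation, among the bonds that form or break the one furthest along at the transition state is O10-C2, which breaks, at 68% of its change in bond order; the one least far along is C6-C3, which forms, at 36%. A synchronicity of 1 would mean that the bonds that form or break (C6-C3 and O10-C2) have all gone through the same share of their change in bond order at the transition state; it is 0.70, and the bonds that only change their order are not counted in it. The transition state has a single imaginary frequency of 389i cm-1; the stretching of the two forming and breaking bonds in that mode is shared about evenly: C6-C3 51%, O10-C2 49%.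

The IAO charges on the labelled atoms, at B3LYP-D3(BJ)/def2-SVP, in e, again at the reactant end of the path, the transition state and the product end: C6 -0.26, -0.20, -0.16; C1 0.21, 0.28, 0.35; O10 -0.33, -0.46, -0.45; C2 -0.04, -0.15, -0.30; C4 -0.13, -0.17, -0.12; C3 -0.29, -0.20, -0.22; C7 0.12, 0.11, 0.14. O10 is the ether oxygen of the reactant, bonded to the ring carbon C1 and to the allyl carbon C2, and it is the carbonyl oxygen of the cyclohexadienone. By the computed charges, among the labelled atoms O10 has become more negative by 0.13 e on the way to the transition state, more than any other. The Wiberg orders of an atom's own changing bonds, summed at the reactant end of the path, then at the transition state, then at the product end: O10 (O10-C2 and C1-O10): 2.00, 1.71, 1.74, with a value at the transition state that is neither its lowest nor its highest by as much as 0.10.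

For the passage of the allyl group from the ether oxygen to the ring carbon through the boat-shaped transition state, the calculation gives a barrier in electronic energy above the reactant at its lowest located minimum at ωB97M-V/def2-TZVP//B3LYP-D3(BJ)/def2-SVP in the gas phase that comes to 42.8 kcal/mol.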